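Two bonds have to form in `[F:3][C:2][F:4].CC(C)(c1ccc(F)cc1)[C:6]#[CH:9]>>CC(C)(c1ccc(F)cc1)[C:6]1=[CH:9][C@:2]1([F:3])[F:4]`: C2-C9 and C2-C6. Both start from C2, the carbon that holds F3 and F4, and they run to the two carbons of the alkyne. No bond is drawn as breaking. C9-C6, drawn triple in the alkyne, is drawn double in the product. C6 carries the carbon with the two methyl groups and the fluorophenyl ring, and C9 carries the terminal hydrogen. The product holds a three-membered ring.

As drawn, from left to right, this step is an addition of a singlet carbene to an alkyne (a cyclopropene forms).

How high is the barrier to this ring? The answer is a number only once its kind of energy, its zero and its level are named. What follows is electronic energy at ωB97M-V/def2-TZVP on geometries from B3LYP-D3(BJ)/def2-SVP in the gas phase wherever nothing else is named, with each barrier counted from the separated molecules. For this saddle point the calculation finds a barrier in electronic energy above the separated molecules at ωB97M-V/def2-TZVP//B3LYP-D3(BJ)/def2-SVP in the gas phase that comes to 12.2 kcal/mol.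

From where else can the count start? The two partners also form a complex at the reactant end of the path, and that minimum is a zero of its own. Taken from the complex, the same saddle point has a barrier in electronic energy above the complex of the two partners at ωB97M-V/def2-TZVP//B3LYP-D3(BJ)/def2-SVP in the gas phase that comes to 14.6 kcal/mol. How far apart do the two zeros lie at the level of the geometries? There, counted from the complex of the two partners the barrier in electronic energy at B3LYP-D3(BJ)/def2-SVP in the gas phase is 4.0 kcal/mol higher than counted from the separated molecules. Keep basis-set superposition in mind: with a double-zeta basis, partners that sit close use each other's basis functions, so the complex and the saddle point both come out a few kcal/mol too low relative to the separated molecules.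

Now the zero stays with the separated molecules and the structures stay as they are. What does each level of theory make of them? In the calculation, with the saddle point and the minima on both sides kept as optimised at B3LYP-D3(BJ)/def2-SVP, the barrier in electronic energy above the separated molecules in the gas phase comes to 5.7 kcal/mol at B3LYP-D3(BJ)/def2-SVP, 10.3 kcal/mol at M06-2X/def2-TZVP, 10.3 kcal/mol at ωB97X-D/6-311+G(d,p) and 12.2 kcal/mol at ωB97M-V/def2-TZVP. Set against the first of these numbers, going from B3LYP-D3(BJ)/def2-SVP to M06-2X/def2-TZVP//B3LYP-D3(BJ)/def2-SVP, in electronic energy in the gas phase, raises the barrier, counted from the separated molecules, by 4.6 kcal/mol. The third number stands in the same relation: going from B3LYP-D3(BJ)/def2-SVP to ωB97X-D/6-311+G(d,p)//B3LYP-D3(BJ)/def2-SVP, in electronic energy in the gas phase, raises the barrier, counted from the separated molecules, by 4.6 kcal/mol.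

Where does the step lead, once the ring has closed and the complex of the two partners has become the product?

The step has a reaction energy of -48.7 kcal/mol in electronic energy between the minima at the two ends of the path at ωB97M-V/def2-TZVP//B3LYP-D3(BJ)/def2-SVP in the gas phase. The same path shows a reaction energy of -53.7 kcal/mol in electronic energy between the minima at the two ends of the path at B3LYP-D3(BJ)/def2-SVP in the gas phase.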